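Here is today's case, and keep your eye on the labels: `[F:8][C:6][F:3].CC(C)(OC(F)(F)F)[C:9]#[CH:5]>>CC(C)(OC(F)(F)F)[C:9]1=[CH:5][C@@:6]1([F:8])[F:3]`.

The forecaster's first thought was that the carbene carbon C6 would reach for both alkyne carbons, C5 and C9. As drawn, from left to right, this step is an addition of a singlet carbene to an alkyne (a cyclopropene forms). Partner A is `[F:8][C:6][F:3]`, which bears F3, C6 and F8, and partner B is `[CH:5]#[C:9]C(C)(C)OC(F)(F)F`, which bears C5 and C9. You can read the rest straight off the drawing. Two bonds must form, C6-C5 and C6-C9. The product carries a three-membered ring with two fluorines on one carbon. C9 bears a quaternary carbon with two methyl groups and a trifluoromethoxy group, while C5 bears a hydrogen.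

What would you make of the carbene? The forecaster reasoned that the two fluorines would feed lone-pair density into the empty orbital on C6 and stabilise the free carbene. It judged that the trifluoromethoxy group would pull electron density through the chain and leave the alkyne a poorer donor. The forecaster concluded that both effects should give a genuine barrier above the complex.

Which alkyne carbon would C6 lean toward? The forecaster expected the quaternary carbon to shield C9. It reasoned that the carbene should come in off-centre, toward the open end at C5. C6-C5 was expected to be the shorter of the two forming bonds at the transition state, with C6-C9 the longer.

And where on the path would the saddle point lie? The forecaster expected it to lie early because it judged the step strongly exothermic. It pictured the carbene arriving from a distance, at an alkyne that would bend only slightly.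

Now to the calculation. The path runs in one stage. The optimised saddle point has a single imaginary frequency of 359i cm-1. What happens to the first of the new bonds there? The structure shows a C6-C5 distance of 2.53 Å at the transition state. The forecast of 2.15 Å for C6-C5 was 0.38 Å too short.

Take the other new bond next, and you find a C6-C9 distance of 1.96 Å. The forecast of 2.50 Å for C6-C9 was 0.54 Å too long.

Put the pair side by side: C6-C9 at the transition state, 1.96 Å, is shorter than C6-C5, 2.53 Å. The closed ring ends up with a C6-C5 distance of 1.45 Å at the product end of the path and a C6-C9 distance of 1.45 Å. In the motion across the saddle point, of the stretching of the two forming bonds in the imaginary mode, C6-C9 makes up 75%.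

How far have the bonds come? By bond order is meant the Wiberg bond order in the IAO basis, by charge the IAO charge, at B3LYP-D3(BJ)/def2-SVP. At the saddle point you see a C6-C5 bond order of 0.35 at the transition state and a C6-C9 bond order of 0.40, next to a C5-C9 bond order of 2.49. C6-C5 has made 33% of its change in bond order, and C6-C9 has made 40% of its change in bond order. The two forming bonds have made 36% of their change in bond order on average. As for the look of this saddle point, the blind forecast that the transition state would be early holds: this is an early transition state.

What about the frontier orbitals? The computed levels include the HOMO of partner B at -7.8 eV at B3LYP-D3(BJ)/def2-SVP and the LUMO of partner A at -2.4 eV at B3LYP-D3(BJ)/def2-SVP. The gap from the HOMO of partner B to the LUMO of partner A at B3LYP-D3(BJ)/def2-SVP, 5.5 eV, is smaller than the gap from the HOMO of partner A to the LUMO of partner B at B3LYP-D3(BJ)/def2-SVP, 8.5 eV. And the electrons themselves? Partner B has given up 0.10 e of charge at the transition state, and partner A has taken up 0.10 e of charge at the transition state.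

Now for the energies. What follows is electronic energy at ωB97M-V/def2-TZVP on geometries from B3LYP-D3(BJ)/def2-SVP in the gas phase wherever nothing else is named, with each barrier counted from the complex of the two partners. What does it cost to bend each partner into shape? The electronic distortion energy of partner A at B3LYP-D3(BJ)/def2-SVP in the gas phase, 0.5 kcal/mol, is smaller than that of partner B, 7.2 kcal/mol. Beside this distortion the calculation places an electronic interaction energy of -2.7 kcal/mol between the two distorted partners at the transition state at B3LYP-D3(BJ)/def2-SVP in the gas phase.

And the step as a whole? For that you get a reaction energy in electronic energy between the minima at the two ends of the path at ωB97M-V/def2-TZVP//B3LYP-D3(BJ)/def2-SVP in the gas phase that comes to -49.4 kcal/mol.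

So how high is the climb? The computed answer is a barrier of 14.6 kcal/mol in electronic energy above the complex of the two partners at ωB97M-V/def2-TZVP//B3LYP-D3(BJ)/def2-SVP in the gas phase. The blind forecast of 20.0 kcal/mol for the barrier in electronic energy above the complex of the two partners at ωB97M-V/def2-TZVP//B3LYP-D3(BJ)/def2-SVP in the gas phase was 5.4 kcal/mol too high.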